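`COC(=O)[C@@:4]12[C@H](OC)[C@H](C)[C@@H:1]([CH:8]=[CH:9]1)[O:2][C:7]2=O`

Which bonds have to be made and broken to get from this bridged molecule to its products?

Start with C4-C7 and C1-O2, and find them in the reaction as drawn: `COC(=O)[C@@:4]12[C@H](OC)[C@H](C)[C@@H:1]([CH:8]=[CH:9]1)[O:2][C:7]2=O>>COC(=O)[C:4]1=[CH:9][CH:8]=[CH:1][C@@H](C)[C@H]1OC.O=[C:7]=[O:2]`. The step drawn here, read from left to right, is a retro-Diels-Alder loss of carbon dioxide from the bicyclic adduct of a 2-pyrone and an alkene. Both of those bonds break, and the drawing joins no two atoms that were apart. In the reactant, C4 and C1 are the two bridgeheads, and three bridges of two atoms each run between them. One bridge is the double bond between C8 and C9, with C9 bound to C4 and C8 bound to C1. The second is C7 and O2: C7 is bound to C4 and carries a carbonyl oxygen, and O2 is bound to C1. The third holds two saturated carbons, the one next to C4 bearing a methoxy group and the one next to C1 bearing a methyl group. Beyond these three bridges, C4 carries a methyl ester group and C1 a single hydrogen. With C4-C7 and C1-O2 gone, C7 and O2 leave with the carbonyl oxygen as carbon dioxide, and O2-C7 rises to a double bond. In the six-membered ring that remains, C4-C9 rises to a double bond, C8-C1 rises to a double bond, and C9-C8 drops to a single bond.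

The zero of every barrier is the reactant at its lowest located minimum; one level serves throughout, B3LYP-D3(BJ)/def2-SVP, and the energies are electronic; the geometries are those optimised in the gas phase, and a solvent model enters by single-point energies on them. For this step the calculation gives a barrier of 28.3 kcal/mol in the gas phase and of 27.5 kcal/mol in a conductor-like polarizable continuum model of acetonitrile: the change of medium shifts the barrier by -0.8 kcal/mol. Looking at all 400 counted steps of this class, the barrier shifts by a median of -1.8 kcal/mol, in eight of ten steps by -2.4 kcal/mol to -0.8 kcal/mol; this step belongs to those counted and lies at the upper edge of that span. If a further step of this class is in question, its barrier in the gas phase less 1.8 kcal/mol stands for the one in the conductor-like model of acetonitrile; the margin on that is 1.0 kcal/mol (so far does the span reach from its median); what the margin covers is the shift's spread among the counted steps, not a model's error; more than half of the median shift is margin here (1.0 kcal/mol of 1.8 kcal/mol): the direction carries to a further step, the size much less so. Carried out on this step, the rule gives 28.3 kcal/mol less 1.8 kcal/mol, that is 26.5 kcal/mol; computed in the conductor-like model of acetonitrile, the barrier is 27.5 kcal/mol, and that leaves 1.0 kcal/mol, inside the margin; the barrier in the gas phase, left as it is, lies 0.8 kcal/mol from the value computed in the conductor-like model of acetonitrile: nearer than the rule's estimate. B3LYP-D3(BJ)/def2-SVP puts this step's gas-phase barrier too low: on the same geometries ωB97M-V/def2-TZVP gives 35.4 kcal/mol.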